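Student: How does this molecule swap its amino and hydroperoxy groups, and what does the swap cost?

Start with what is drawn. The reactant is `C[C:3](C)([NH2:9])[CH2:1][O:6]O`, and the product is `C[C:3](C)([CH2:1][NH2:9])[O:6]O`. C3 is the carbon that bears two methyl groups and the amino nitrogen N9. Its neighbour C1 is a methylene carbon, and it carries O6, the inner oxygen of the hydroperoxy group. In the product the two heteroatoms have changed places. Two bonds break, C1-O6 and C3-N9. Two bonds form, C1-N9 and C3-O6. The carbon-carbon link between C1 and C3 is drawn the same on both sides, so the reacting atoms C1, C3, O6 and N9 close a ring of four atoms at the transition state.

What would one say from the drawing alone? A forecaster who saw only the structures reasoned that pushing two heteroatoms through such a small cycle should be costly. It reasoned that the bonds made are about as strong as the bonds lost, so that the products should offer no driving force to offset the cost. The forecaster mistook the hydroperoxy oxygen for a good leaving group, though hydroperoxide is a poor one, and expected the lone pair on nitrogen to reach across toward C1 as the oxygen departs. C1-O6 should therefore give way before C3-N9, in the forecaster's view. The forecaster pictured positive character on C3 that would be supported by the two methyl groups. It expected the oxygen departure and nitrogen bridging to make up a first stage, and it expected the nitrogen release and oxygen arrival to make up a second stage. The forecaster assumed that both migrating groups would be about midway at the saddle point, so the transition state should be central.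

Now follow the computed path. Two conventions come first. On energies, barriers are counted from the minimum at the reactant end of the path; unless something else is named they are given in electronic energy, in the gas phase, at B3LYP-D3(BJ)/def2-SVP. On bonding, the bond orders are of Wiberg's kind, in the IAO basis.

Look at the start of the stretch, and in particular at how N9 and O6 stand toward C1 there: at 3% of the stretch of the path in which the bonds change the electronic energy at B3LYP-D3(BJ)/def2-SVP in the gas phase is 22.9 kcal/mol above the minimum at the reactant end of the path, with C1-N9 at 2.15 Å (bond order 0.09), C3-O6 at 2.52 Å (0.01), C1-O6 at 1.66 Å (0.81), C3-N9 at 1.49 Å (0.96).

Next, where is the top? The transition state lies at 48% of the stretch of the path in which the bonds change. The climb comes out as a 77.6 kcal/mol barrier in electronic energy above the minimum at the reactant end of the path at B3LYP-D3(BJ)/def2-SVP in the gas phase. A single-point refinement on the same geometry yields a 75.4 kcal/mol barrier in electronic energy above the minimum at the reactant end of the path at ωB97M-V/def2-TZVP//B3LYP-D3(BJ)/def2-SVP in the gas phase. On the height, the blind forecast of 50.0 kcal/mol for the barrier in electronic energy above the minimum at the reactant end of the path at B3LYP-D3(BJ)/def2-SVP in the gas phase came out 27.6 kcal/mol too low.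

Just beyond the top, check all four bonds of the ring once more, and read the two bonds to C3 against the two bonds to C1: at 51% of the stretch of the path in which the bonds change the electronic energy at B3LYP-D3(BJ)/def2-SVP in the gas phase is 77.2 kcal/mol above the minimum at the reactant end of the path, with C1-N9 at 1.56 Å (bond order 0.81), C3-O6 at 2.40 Å (0.14), C1-O6 at 2.32 Å (0.10), C3-N9 at 1.75 Å (0.58).

Where does that put the saddle point on the way from reactant to product? The blind forecast that the transition state would be central holds: judged by how far the bond changes have come, the transition state is central.

Do the two breaking bonds go in a sequence? As to the sequence, the forecast that C1-O6 would change before C3-N9 along the path holds: along the path C3-N9 lags behind C1-O6. The oxygen's new bond to C3 is the remaining one to place: along the path C3-O6 lags behind C1-O6.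

That leaves the shape of the path as a whole. The blind forecast that the path would run in two stages does not hold: the path runs in one stage.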